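`C/[CH:8]=[S+:4]/[O-:6].COC(=O)[C:2]#[C:7]C(F)(F)F`

The ring of atoms in which the bonds change at the saddle point has five members, C8, S4, O6, C7 and C2, and they belong to the reaction `C/[CH:8]=[S+:4]/[O-:6].COC(=O)[C:2]#[C:7]C(F)(F)F>>COC(=O)[C:2]1=[C:7](C(F)(F)F)[O:6][S:4][C@H:8]1C`. The step drawn here, read from left to right, is a 1,3-dipolar cycloaddition of a sulfine (a thiocarbonyl oxide) to an alkyne.

What can be read off the drawn structures? On the left, C8 carries the methyl group and a hydrogen and is double-bonded to S4, which in turn holds O6. S4 bears a formal positive charge and O6 a formal negative one. In the alkyne, C2 bears the ester group and C7 the trifluoromethyl group. On the right, C8 is bonded to C2 and O6 to C7, so two bonds form, C8-C2 and O6-C7. C8-S4 drops to a single bond. C2-C7 is drawn triple on the left and double on the right. Both formal charges are gone from the product as drawn.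

How high is the barrier at the level of the geometry? The saddle point and the minima on both sides were optimised at B3LYP-D3(BJ)/def2-SVP, and each of the other levels is a single point on those geometries. The level is B3LYP-D3(BJ)/def2-SVP in the gas phase and the energies are given in electronic energy, unless something else is named; a barrier is counted from the separated molecules. For this step the calculation gives a barrier of 2.6 kcal/mol in electronic energy above the separated molecules at B3LYP-D3(BJ)/def2-SVP in the gas phase.

What do the other levels give for the same structures? The single point that leaves out the dispersion term comes to a barrier of 10.8 kcal/mol in electronic energy above the separated molecules at B3LYP/def2-SVP//B3LYP-D3(BJ)/def2-SVP in the gas phase. Next in the series stands a barrier of 11.4 kcal/mol in electronic energy above the separated molecules at B3LYP-D3(BJ)/def2-TZVP//B3LYP-D3(BJ)/def2-SVP in the gas phase. Then come the two levels of a second functional, and the first of these yields a barrier of 5.3 kcal/mol in electronic energy above the separated molecules at M06-2X/6-31G(d)//B3LYP-D3(BJ)/def2-SVP in the gas phase. The last of the series yields a barrier of 6.3 kcal/mol in electronic energy above the separated molecules at M06-2X/6-311+G(d,p)//B3LYP-D3(BJ)/def2-SVP in the gas phase.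

What separates the two sides of the reaction at each level? The series opens with a reaction energy in electronic energy between the separate, relaxed molecules of the two sides at B3LYP-D3(BJ)/def2-SVP in the gas phase that comes to -72.6 kcal/mol. The single point that leaves out the dispersion term has a reaction energy in electronic energy between the separate, relaxed molecules of the two sides at B3LYP/def2-SVP//B3LYP-D3(BJ)/def2-SVP in the gas phase that comes to -64.1 kcal/mol. Next stands a reaction energy in electronic energy between the separate, relaxed molecules of the two sides at B3LYP-D3(BJ)/def2-TZVP//B3LYP-D3(BJ)/def2-SVP in the gas phase that comes to -51.9 kcal/mol. The second functional then brings a reaction energy in electronic energy between the separate, relaxed molecules of the two sides at M06-2X/6-31G(d)//B3LYP-D3(BJ)/def2-SVP in the gas phase that comes to -77.3 kcal/mol. Its other level closes the series with a reaction energy in electronic energy between the separate, relaxed molecules of the two sides at M06-2X/6-311+G(d,p)//B3LYP-D3(BJ)/def2-SVP in the gas phase that comes to -71.5 kcal/mol.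

How far does each barrier stand from the one at the level of the geometry? The dispersion term comes up for the opening answer: at B3LYP-D3(BJ)/def2-SVP, in electronic energy, the D3(BJ) dispersion term lowers the barrier, counted from the separated molecules, by 8.1 kcal/mol. For the next single point, in electronic energy in the gas phase, the change from B3LYP-D3(BJ)/def2-SVP to B3LYP-D3(BJ)/def2-TZVP//B3LYP-D3(BJ)/def2-SVP raises the barrier, counted from the separated molecules, by 8.8 kcal/mol. For the first level of the second functional, in electronic energy in the gas phase, the change from B3LYP-D3(BJ)/def2-SVP to M06-2X/6-31G(d)//B3LYP-D3(BJ)/def2-SVP raises the barrier, counted from the separated molecules, by 2.7 kcal/mol. For the last of the series, in electronic energy in the gas phase, the change from B3LYP-D3(BJ)/def2-SVP to M06-2X/6-311+G(d,p)//B3LYP-D3(BJ)/def2-SVP raises the barrier, counted from the separated molecules, by 3.7 kcal/mol. Outside that comparison, ωB97M-V/def2-TZVP, which benchmarks usually find more accurate, gives this step a barrier of 12.7 kcal/mol and a reaction energy of -59.7 kcal/mol on the same geometries.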